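Which bonds break when `Brc1ccc([C:3]2=[CH:2][C@H:9]3[CH:7]=[CH:4][C@@H:6]2O3)cc1` falls apart, and how high is the barrier on each of the two ways it can go?

Start with the drawing. C6 and C9 are the two bridgehead carbons, and the oxygen bridges them. Two further bridges, each of two carbons, link the same bridgeheads. In the first bridge, C3 is bonded to C6 and C2 to C9, with a double bond between C2 and C3. The bromophenyl group sits on C3, and C2 carries a hydrogen. In the second bridge, C4 is bonded to C6 and C7 to C9, with a double bond between C4 and C7 and a hydrogen on each carbon. The reacting carbons C6 and C9 carry hydrogens as well, and the aryl ring stands on one bridge alone.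

That gives a fork. On both paths two carbon-carbon bonds break, and the oxygen stays bonded to C6 and C9 in a new furan ring. Path 1 is `Brc1ccc([C:3]2=[CH:2][C@@H:9]3O[C@H:6]2[CH:4]=[CH:7]3)cc1>>Brc1ccc(-[c:3]2[cH:2][cH:9]o[cH:6]2)cc1.[CH:7]#[CH:4]`. Here C9-C7 and C6-C4 break, the bare bridge leaves as acetylene, and the bromophenyl group stays on the furan ring. Path 2 is `Brc1ccc([C:3]2=[CH:2][C@@H:9]3O[C@H:6]2[CH:4]=[CH:7]3)cc1>>Brc1ccc([C:3]#[CH:2])cc1.o1[cH:9][cH:7][cH:4][cH:6]1`. Here C9-C2 and C6-C3 break, the bridge with the aryl group leaves as the alkyne `C#Cc1ccc(Br)cc1`, and plain furan remains.

The forecaster reasoned that both paths would gain the same stabilization from the forming furan ring. It reasoned that the difference should lie in the alkyne half. The forecaster expected that the transition state would have some diradical-like character at the carbons of the breaking bonds. In path 2 the aryl group on C3 would stand directly at a breaking bond and should delocalize that character. In path 1 it would stay remote from the breaking bonds and should offer no special help. The forecaster expected that path 2 would have the lower barrier.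

Barriers are counted from the reactant at its lowest located minimum; unless something else is named they are given in electronic energy, in the gas phase, at ωB97M-V/def2-TZVP//B3LYP-D3(BJ)/def2-SVP. The blind forecast that path 2 would have the lower barrier does not hold: the barrier in electronic energy above the reactant at its lowest located minimum at ωB97M-V/def2-TZVP//B3LYP-D3(BJ)/def2-SVP in the gas phase on path 2, 41.8 kcal/mol, and that on path 1, 41.7 kcal/mol, are about the same.

Put as a gap, the barrier in electronic energy above the reactant at its lowest located minimum at ωB97M-V/def2-TZVP//B3LYP-D3(BJ)/def2-SVP in the gas phase of path 1 and that of path 2 lie 0.1 kcal/mol apart, which counts as about the same. Path 1 and path 2 lie too close to name a winner.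

Now look inside the two saddle points. For what comes next, by bond order is meant the Wiberg bond order in the IAO basis, by charge the IAO charge, at B3LYP-D3(BJ)/def2-SVP. The transition state is central in both paths. The two paths are about the same in the mean share of their change in bond order that the two breaking bonds have made, the charge on C9 and the charge on C6, all at the transition state.

How evenly do the two breaking bonds of each path move? The synchronicity at the transition state of path 2, 0.80, is smaller than that at the transition state of path 1, 0.95. Within the breaking pair, at the transition state of path 2, C9-C2 is less advanced than C6-C3.

What about the two carbons of the leaving bridge? On the bare bridge, the calculation has a charge of -0.21 e on C4 at the transition state of path 1 and a charge of -0.22 e on C7. On the bridge with the aryl group, it has a charge of -0.06 e on C3 at the transition state of path 2 and a charge of -0.21 e on C2.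

And once the fragments have separated? The reaction energy in electronic energy between the separate, relaxed molecules of the two sides at ωB97M-V/def2-TZVP//B3LYP-D3(BJ)/def2-SVP in the gas phase on path 1, 16.4 kcal/mol, is higher than that on path 2, 14.1 kcal/mol.

How far does the gap hang on the method? The barrier in electronic energy above the reactant at its lowest located minimum at B3LYP-D3(BJ)/def2-SVP in the gas phase on path 1, 37.0 kcal/mol, is higher than that on path 2, 35.2 kcal/mol.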